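Notes to self on this sulfur alkylation. The forecaster could see the structures, the bonds that change, the level, the medium and what was asked. It could see no number from the calculation. The step as drawn is `C[S:2]Cc1cccc(Cl)c1.[CH3:1][Br:8]>>C[S@@+:2](Cc1cccc(Cl)c1)[CH3:1].[Br-:8]`. The step drawn here, read from left to right, is a bimolecular alkylation of a sulfide by an alkyl halide to a sulfonium salt. Partner A is `C[S:2]Cc1cccc(Cl)c1`, which bears S2, and partner B is `[CH3:1][Br:8]`, which bears C1 and Br8. S2 carries a methyl group and a benzyl group, and the ring of that benzyl group has a chloro substituent in the meta position. S2-C1 forms and C1-Br8 breaks. Two neutral molecules stand on the left, and a cation and an anion stand on the right.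

The forecaster reasoned that a soft sulfur should be well matched to a soft methyl carbon. It reasoned that neutral partners making charge should be helped by the polar medium. The forecaster judged the thioether a modest nucleophile. It expected the chloro group to pull a little density away from sulfur and to raise the barrier slightly. That effect should be small because it would have to travel through a methylene and a meta position. The forecaster inferred its barrier from that nucleophilicity and that small chloro effect. For the transition state, the forecaster pictured a methyl transfer fairly symmetric in bond order. It expected C1-Br8 to be stretched well beyond its equilibrium length, and it expected S2-C1 to sit beyond its length in the sulfonium product. The forecaster judged the step mildly exothermic or near thermoneutral, and it concluded that the transition state should be central.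

Now the calculation. Unless something else is named, an energy here is an electronic energy with zero-point energy at ωB97M-V/def2-TZVP on geometries from B3LYP-D3(BJ)/ma-def2-SVP (with p functions on hydrogen) in a conductor-like polarizable continuum model of acetonitrile, and a barrier is counted from the separated molecules; the geometries were optimised in that medium too. For the height of the step I keep two figures. One is a barrier in electronic energy above the separated molecules at B3LYP-D3(BJ)/ma-def2-SVP (with p functions on hydrogen) in a conductor-like polarizable continuum model of acetonitrile that comes to 10.1 kcal/mol. The one to carry forward is a barrier in electronic energy with zero-point energy above the separated molecules at ωB97M-V/def2-TZVP//B3LYP-D3(BJ)/ma-def2-SVP (with p functions on hydrogen) in a conductor-like polarizable continuum model of acetonitrile that comes to 17.2 kcal/mol. The blind forecast of 21.0 kcal/mol for the barrier in electronic energy with zero-point energy above the separated molecules at ωB97M-V/def2-TZVP//B3LYP-D3(BJ)/ma-def2-SVP (with p functions on hydrogen) in a conductor-like polarizable continuum model of acetonitrile was 3.8 kcal/mol too high. For the step as a whole, the calculation has a reaction energy of -5.6 kcal/mol in electronic energy with zero-point energy between the separate, relaxed molecules of the two sides at ωB97M-V/def2-TZVP//B3LYP-D3(BJ)/ma-def2-SVP (with p functions on hydrogen) in a conductor-like polarizable continuum model of acetonitrile.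

Next, what each partner pays in shape. The electronic distortion energy of partner B at B3LYP-D3(BJ)/ma-def2-SVP (with p functions on hydrogen) in a conductor-like polarizable continuum model of acetonitrile, 21.6 kcal/mol, is larger than that of partner A, 0.4 kcal/mol. Against that stands an electronic interaction energy of -11.8 kcal/mol between the two distorted partners at the transition state at B3LYP-D3(BJ)/ma-def2-SVP (with p functions on hydrogen) in a conductor-like polarizable continuum model of acetonitrile.

On to the geometry of the saddle point. S2, C1 and Br8 form an angle S2-C1-Br8 of 179° at the transition state. The sulfur side of the optimised structure has S2-C1 at 2.43 Å at the transition state, to set beside S2-C1 at 1.81 Å at the product end of the path. The blind forecast of 2.35 Å for S2-C1 at the transition state was 0.08 Å too short, which counts as a hit. The bromine side of the path starts with C1-Br8 at 1.97 Å at the reactant end of the path and arrives at C1-Br8 at 2.46 Å at the transition state. The forecast of 2.45 Å for C1-Br8 was 0.01 Å too short, which counts as a hit.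

Then the electrons. The charges are IAO charges and the bond orders are of Wiberg's kind, in the IAO basis, at B3LYP-D3(BJ)/ma-def2-SVP (with p functions on hydrogen). For sulfur I note a charge of 0.04 e on S2 at the reactant end of the path, then a charge of 0.29 e on S2 at the transition state. For bromine I note a charge of -0.11 e on Br8 at the reactant end of the path, then a charge of -0.61 e on Br8 at the transition state. Per molecule, partner A has given up 0.34 e of charge at the transition state, and partner B has taken up 0.34 e of charge at the transition state.

Last question: where the saddle point sits between the two ends. The computed structure has a bond order of 0.42 for S2-C1 at the transition state and a bond order of 0.50 for C1-Br8. S2-C1 has made 42% of its change in bond order, and C1-Br8 has made 51% of its change in bond order. On average the two forming and breaking bonds stand at 46% of their change in bond order, with a synchronicity of 0.90 at the transition state. The blind forecast that the transition state would be central holds: the transition state is central.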